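`FC(F)(F)[C:4]([CH:6]=[C:3]=[O:9])=[O:2].C[C:7]#[CH:1]>>C[c:7]1[c:3](=[O:9])[cH:6][c:4](C(F)(F)F)[o:2][cH:1]1`

`FC(F)(F)[C:4]([CH:6]=[C:3]=[O:9])=[O:2].Fc1ccc([C:7]#[CH:1])cc1>>Fc1ccc(-[c:7]2[c:3](=[O:9])[cH:6][c:4](C(F)(F)F)[o:2][cH:1]2)cc1`

Each of the two reactions drawn here, read from left to right, is a [4+2] cycloaddition of an alpha-oxoketene with an alkyne to a 4H-pyran-4-one.

The single change between the two structures is the group on C7 of the alkyne: a methyl group in the methyl member, a 4-fluorophenyl group in the 4-fluorophenyl member. The alpha-oxoketene is common to both reactions. Its ketone carbon C4 carries O2 and a trifluoromethyl group and is bonded to C6. C6 bears one hydrogen atom and is double-bonded to the ketene carbon C3, which carries O9. The alkyne is terminal in both members: C1 bears a hydrogen atom, and C7 bears the group that varies.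

Two bonds form, O2-C1 and C3-C7, and none breaks as drawn. O2-C4 drops to a single bond, C6-C3 drops to a single bond, and C4-C6 rises to a double bond. C1-C7 drops to a double bond. The varied group therefore stands directly on C7, an atom that gains a new bond. In the 4-fluorophenyl member, one carbon of the benzene ring is bonded to C7, and the fluorine stands on the ring carbon opposite, further off from the reacting atoms.

Each product contains a six-membered ring of five carbon atoms and one oxygen atom. In it, O9 is the carbonyl oxygen on C3, the trifluoromethyl group stands on C4 next to O2, and the varied group stands on C7 between C3 and C1.

For either member a barrier is the height above the separated molecules; electronic energy and the level B3LYP-D3(BJ)/def2-SVP hold for every barrier here; a gap is called only where it is larger than 1.0 kcal/mol; the energies in both media rest on the geometries optimised in the gas phase.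

The methyl member's barrier stands at 14.6 kcal/mol and the 4-fluorophenyl member's at 16.0 kcal/mol in the gas phase: the two lie 1.4 kcal/mol apart, and the methyl member has the lower barrier.

The methyl member comes to a barrier of 16.3 kcal/mol in a conductor-like polarizable continuum model of toluene, the 4-fluorophenyl member to one of 17.6 kcal/mol; the gap is 1.3 kcal/mol, and the lower barrier is the methyl member's.

Set against the gas phase, the conductor-like model of toluene moves the methyl member's barrier by +1.7 kcal/mol and the 4-fluorophenyl member's by +1.6 kcal/mol; the 4-fluorophenyl member's barrier less the methyl member's makes a gap of +1.4 kcal/mol before the change and of +1.3 kcal/mol after, a move of 0.1 kcal/mol.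

Among 299 counted pairs that 216 reactions of the class form, 1.4 kcal/mol is the median size of a barrier's move and 0.2 kcal/mol that of a gap's; eight of ten gaps move by 0.4 kcal/mol or less; the order that is called in the gas phase, in 196 pairs, stands in the conductor-like model of toluene in 181, is turned round in none and is too close to call in 15; this pair is one of those counted.

For a further pair of this class, the gap in the gas phase stands for the gap in the conductor-like model of toluene, give or take 0.4 kcal/mol in eight cases of ten; against a gap's 0.2 kcal/mol, a barrier's own median move is 1.4 kcal/mol: twice as much or more; the 0.4 kcal/mol comes from the spread of the gaps' moves and holds nothing of the error of the continuum model.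

This pair's own move of the gap, 0.1 kcal/mol, lies within the 0.4 kcal/mol of eight in ten; the order of the two holds, with the methyl member the lower in the gas phase as in the conductor-like model of toluene.

How often such an estimate holds was counted on some computed cases of the class; for further cases it may hold less often.

With the geometries unchanged, a better level, ωB97M-V/def2-TZVP, gives gas-phase barriers of 22.8 kcal/mol for the methyl member and 23.7 kcal/mol for the 4-fluorophenyl member.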